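`C[N-:8][O:7][N:4]=[NH2+].C=[CH2:3]`

Two bonds have to be made here, N8-H3 and N4-C3, and one has to be broken, C3-H3. What exactly is being asked of these atoms? The reaction is `C[N-:8][O:7][N:4]=[NH2+].C=[CH2:3]>>C=[CH:3][N:4](N)[O:7][NH:8]C`. Start with the structures. In `C[N-:8][O:7][N:4]=[NH2+]` the nitrogen N8 carries a methyl group and a negative formal charge and is joined to O7. O7 is joined to N4, and N4 is double-bonded to a terminal nitrogen with a positive formal charge. The other molecule, `C=[CH2:3]`, supplies the hydrogen H3 from its carbon C3. In the product, `C=[CH:3][N:4](N)[O:7][NH:8]C`, the former H3 stands on N8 and C3 stands on N4, and the drawn structure has neither formal charge left.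

Before trusting any barrier for this change, a sceptic wants to know where it was obtained. The saddle point and the minima on both sides were optimised at B3LYP-D3(BJ)/def2-SVP in gas phase. Every other level here is a single point on those geometries.

That leaves three open questions. What does the dispersion term do to the barrier? What does each of the other levels do to it? And how high is the barrier at each level? The level is B3LYP-D3(BJ)/def2-SVP in the gas phase and the energies are given in electronic energy, unless something else is named; a barrier is counted from the separated molecules.

Take the dispersion term on its own to begin with: at B3LYP-D3(BJ)/def2-SVP, in electronic energy, the D3(BJ) dispersion term lowers the barrier, counted from the separated molecules, by 4.3 kcal/mol. Now a level with another functional and another basis set enters, and the same check applies to it. Set against B3LYP-D3(BJ)/def2-SVP, M06-2X/def2-TZVP//B3LYP-D3(BJ)/def2-SVP raises the barrier, counted from the separated molecules, by 4.7 kcal/mol, both in electronic energy in the gas phase. One more functional remains to be tested on that basis set. Set against B3LYP-D3(BJ)/def2-SVP, ωB97M-V/def2-TZVP//B3LYP-D3(BJ)/def2-SVP raises the barrier, counted from the separated molecules, by 5.7 kcal/mol, both in electronic energy in the gas phase.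

A shift says nothing of the height itself, so the last thing to ask for is the barriers, level by level. On the geometries optimised at B3LYP-D3(BJ)/def2-SVP, the saddle point's and those of the minima on both sides, the barrier in electronic energy above the separated molecules in the gas phase comes to 32.5 kcal/mol at B3LYP-D3(BJ)/def2-SVP, 36.8 kcal/mol at B3LYP/def2-SVP, 37.2 kcal/mol at M06-2X/def2-TZVP and 38.2 kcal/mol at ωB97M-V/def2-TZVP.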